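The two bonds to be made in `C/[N+:4]([CH2-:9])=[CH:6]\C#N.FC(F)(F)C(F)(F)[CH:2]=[CH2:7]>>C[N:4]1[CH2:9][CH2:7][C@H:2](C(F)(F)C(F)(F)F)[C@@H:6]1C#N` are C6-C2 and C9-C7, and no bond breaks as drawn; C2-C7, the double bond of the alkene, drops to a single bond, and so does the N4-C6 double bond. As drawn, from left to right, this step is a 1,3-dipolar cycloaddition of an azomethine ylide to an alkene.

Consider the two partners in turn, strictly as drawn. The ylide, `[CH2-:9]/[N+:4](C)=[CH:6]/C#N`, is built on N4, which carries a formal positive charge and three substituents: a methyl group, the methylene end C9, and C6, which is joined to N4 by the drawn double bond. C9 carries the formal negative charge and bears two hydrogens and nothing else. C6 bears one hydrogen and a cyano group, and that group therefore stands directly on a reacting atom, whereas the methyl group stands on the nitrogen between the two reacting carbons. The drawing also fixes the geometry at the double bond to N4: the cyano group is on the same side as the methyl group, and C9 is opposite the cyano group.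

The alkene, `[CH2:7]=[CH:2]C(F)(F)C(F)(F)F`, has two distinct ends. C7 is a terminal methylene carbon with two hydrogens. C2 bears one hydrogen and a pentafluoroethyl group, attached through a carbon with two fluorines, which in turn carries a trifluoromethyl group.

The labels pair these ends in one specific way. C9-C7 is the new bond between the two methylene carbons, and C6-C2 is the new bond between the two carbons that each bear a group. C9-N4 is drawn as a single bond on both sides of the arrow.

The product, `C[N:4]1[CH2:9][CH2:7][C@H:2](C(F)(F)C(F)(F)F)[C@@H:6]1C#N`, is a pyrrolidine, a saturated five-membered ring with one nitrogen. Going round that ring from the nitrogen, the atoms are N4, C9, C7, C2 and C6, and then N4 again. N4 keeps its methyl group and no longer carries a formal charge, and C9 has lost its formal charge as well. C9 and C7 stand side by side as ring methylene carbons. C2 and C6 are neighbours too, one with the pentafluoroethyl group and the other with the cyano group, and both are drawn as stereocentres of defined configuration. The path treated in this discussion passes through the endo transition state.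

Counted from the complex of the two partners, the energies are electronic, at B3LYP-D3(BJ)/def2-SVP in the gas phase; how far a bond has come is measured by the share made of its change in Wiberg bond order from end to end of the path. 1.9 kcal/mol up to the saddle point, -46.1 kcal/mol from end to end of the path. The saddle point in numbers: C6-C2 2.61 Å (bond order 0.19) and C9-C7 2.34 Å (bond order 0.29). The 258 steps of its class, computed alike, have a median of 27% for how far the two forming bonds have come at the saddle point, and eight of ten lie between 20% and 30%; here it is 20% on the mean: this step lies at the lower edge of that span, within a point of its end. Halved at the median of their reaction energies, -43.0 kcal/mol, these steps show a median of 26% at the saddle points of the more downhill half and of 27% in the other half: within a point of each other: in this class the two halves do not part; this step is of the more downhill half. Beside two other classes computed alike, from the most downhill on, each with its median reaction energy and the median of how far the bonds have come at its saddle points: this step's own class, 258 steps: -43.0 kcal/mol, 27%; 90 steps of the kind a Wolff rearrangement: -23.2 kcal/mol, 40%; 284 steps of the kind a four-electron ring opening of a 1-azetine: -6.2 kcal/mol, 46%. A next step of this step's class has 7 points to allow for around the class's median: eight of ten or more of its steps keep within that. For steps of this kind the more reliable ωB97M-V/def2-TZVP puts the reaction energy about 9 kcal/mol lower than B3LYP-D3(BJ)/def2-SVP does, which would make it about -55 kcal/mol for this step. At ωB97M-V/def2-TZVP the median reaction energy for this step's class would be about -52 kcal/mol in place of -43.0 kcal/mol. At ωB97M-V/def2-TZVP the median reaction energy for the Wolff rearrangement would be about -33 kcal/mol in place of -23.2 kcal/mol.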